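`Clc1ccccc1[C:5]([O:1][CH2:3][CH:9]=[CH2:7])=[CH2:6]`

Start with what sits on the reacting atoms. C5 carries three things: the ether oxygen O1, a double bond to the methylene end C6, and a benzene ring. That ring has a chlorine on the carbon right next to the one joined to C5, the ortho position. C6 bears two hydrogens and no other group. On the far side of O1 stands C3, a plain methylene, joined to C9, which has one hydrogen and a double bond to the methylene end C7. C3, C9 and C7 carry no substituent. The whole molecule is `C=CCOC(=C)c1ccccc1Cl`, and with its labels it reads `Clc1ccccc1[C:5]([O:1][CH2:3][CH:9]=[CH2:7])=[CH2:6]`. Followed along the chain, the reacting atoms run C6, C5, O1, C3, C9, C7, with a methylene carbon at each end.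

In the reaction the two ends of that chain meet: C6-C7 forms, and in the same step O1-C3 breaks. The six reacting atoms make a ring at the transition state, and that ring is a boat. C5-O1 rises to a double bond, and so does C3-C9. C6-C5 drops to a single bond, and C9-C7 does the same.

The product is the ketone `C=CCCC(=O)c1ccccc1Cl`, labelled `Clc1ccccc1[C:5](=[O:1])[CH2:6][CH2:7][CH:9]=[CH2:3]`. C5 is now the carbonyl carbon, with O1 as its oxygen, and it keeps the benzene ring. The chlorine stays on the same ring carbon, ortho to the carbonyl group. On the other side of C5 runs a chain of four carbons: C6 and C7 are two methylene groups, C9 carries one hydrogen, and C3 is the methylene end of the new terminal double bond. The whole change, atom for atom, is `Clc1ccccc1[C:5]([O:1][CH2:3][CH:9]=[CH2:7])=[CH2:6]>>Clc1ccccc1[C:5](=[O:1])[CH2:6][CH2:7][CH:9]=[CH2:3]`.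

A card of this reaction's class is counted over 45 reactions that we have computed ourselves, each with a path that joins its two ends; each is, as drawn, a Claisen-type [3,3]-sigmatropic rearrangement of an allyl vinyl or allyl aryl ether, sulfide or amine; all of them are computed here along the path that passes through a boat-shaped saddle point, and start from an allyl vinyl ether with at most one group, at position 2. At ωB97M-V/def2-TZVP//B3LYP-D3(BJ)/def2-SVP in the gas phase, all energies are electronic; a barrier counts from the minimum at the reactant end of the path. On the card the middle eight tenths of the barriers run from 26.7 kcal/mol to 35.8 kcal/mol, around a median of 33.2 kcal/mol. How far such an estimate carries, the members show: left out in turn and given the median of the others, they are missed by 2.0 kcal/mol on the mean; for 62% of them the estimate lies within two kcal/mol. Made without this reaction, the estimate is 33.2 kcal/mol. The barrier from the calculation itself is 32.9 kcal/mol. Among the card's barriers this one lies inside the span that holds eight of ten. The estimate missed by 0.3 kcal/mol, too high; that is smaller than the card's mean error of 2.0 kcal/mol. At the saddle point, for C6-C7 eight of ten of the card's reactions have 2.39 Å to 2.53 Å, the card estimates 2.40 Å, and the calculation gives 2.39 Å; for O1-C3 eight of ten of the card's reactions have 1.92 Å to 1.97 Å, the card estimates 1.94 Å, and the calculation gives 1.92 Å. Judged by how far the bond changes have come, the transition state is central.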